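Start with the bonds that have to be made and broken, and read them off this drawing: `COC(=O)[C@@:1]12[C@@](C)(Br)C[C@@H:6]([CH:5]=[CH:8]1)[O:4][C:3]2=O>>COC(=O)[C:1]1=[CH:8][CH:5]=[CH:6]C[C@]1(C)Br.O=[C:3]=[O:4]`. The step drawn here, read from left to right, is a retro-Diels-Alder loss of carbon dioxide from the bicyclic adduct of a 2-pyrone and an alkene. Which bonds are they? C1-C3 breaks and C6-O4 breaks, and none is made. What do you have on the left? The reactant is a bicyclic lactone with C1 and C6 as its bridgeheads, and three bridges of two atoms each run between them. One bridge is the double bond C8-C5, with C8 on C1 and C5 on C6. Another is the lactone link, with C3 on C1 and O4 on C6, and C3 also carries a carbonyl oxygen. The third bridge is a pair of carbons: a methylene on C6, and on C1 a carbon that bears a methyl group and a bromine atom. What else sits at the two bridgeheads? C1 has four carbon neighbours: C3, C8, the carbon bearing the bromine, and the carbonyl carbon of a methyl ester group. C6 has one hydrogen beside C5, O4 and the methylene. And on the right? You get two molecules. One is carbon dioxide, built from C3, O4 and the carbonyl oxygen on C3, and O4-C3 rises to a double bond. The other is a six-membered ring with two double bonds: C1-C8 rises to a double bond, C5-C6 rises to a double bond, and C8-C5 drops to a single bond. As its zero a barrier has the reactant at its lowest located minimum; every structure stays as optimised in the gas phase; a solvent model changes the energy alone; every barrier here is an electronic energy at B3LYP-D3(BJ)/def2-SVP. For this step the calculation gives a barrier of 27.5 kcal/mol in the gas phase and of 25.6 kcal/mol in a conductor-like polarizable continuum model of acetonitrile: a change of -1.9 kcal/mol. Among the steps counted for the class, 400 in all, a median shift of -1.8 kcal/mol is found, and a span of -2.4 kcal/mol to -0.8 kcal/mol for eight of ten; this step belongs to those counted and lies within that span. With a further step of the class in view, take 1.8 kcal/mol off the value in the gas phase, and the result estimates that step's barrier in the conductor-like model of acetonitrile; the margin that goes with the estimate is 1.0 kcal/mol, the farthest that the span runs from its median; no error of a continuum model is in that margin, only the spread of the shift; the margin of this class is larger than half of its median shift (1.0 kcal/mol against 1.8 kcal/mol): in eight of ten counted steps the barrier shifts the same way, by -2.4 kcal/mol at one end and -0.8 kcal/mol at the other. On the present step 27.5 kcal/mol less 1.8 kcal/mol comes out at 25.7 kcal/mol; the calculation in the conductor-like model of acetonitrile gives 25.6 kcal/mol, so that 0.1 kcal/mol lies between the two, inside the margin; with nothing taken off the gap would be 1.9 kcal/mol. B3LYP-D3(BJ)/def2-SVP puts this step's gas-phase barrier too low: on the same geometries ωB97M-V/def2-TZVP gives 34.5 kcal/mol.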